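`FC(F)[C:3]#[N+:7][S-:6].C1C[C:1](=[O:2])CCO1`

A difluoromethyl group sits on C3 of `FC(F)[C:3]#[N+:7][S-:6]`. C3 is triple-bonded to N7, which carries a formal positive charge and bears S6, the end atom with a formal negative charge. The carbon of the difluoromethyl group holds two fluorine atoms and one hydrogen atom, while C3 itself carries no hydrogen. The partner, `[O:2]=[C:1]1CCOCC1`, is a six-membered cyclic ketone. Its carbonyl carbon C1 is double-bonded to O2 and flanked by two ring methylene groups. The ring oxygen stands opposite C1, with two methylene groups on each side between them. The reaction as drawn is `FC(F)[C:3]#[N+:7][S-:6].C1C[C:1](=[O:2])CCO1>>FC(F)[C:3]1=[N:7][S:6][C:1]2(CCOCC2)[O:2]1`. As drawn, from left to right, this step is a 1,3-dipolar cycloaddition of a nitrile sulfide to a carbonyl group. Two bonds form, and each joins an end atom of the nitrile sulfide to an atom of the carbonyl group. C3-O2 is the new bond at the carbon end, and S6-C1 is the new bond at the sulfur end. C3-N7 drops from a triple to a double bond, and O2-C1 drops to a single bond. N7 remains bonded to S6, and neither atom carries a formal charge in the drawn product, `FC(F)[C:3]1=[N:7][S:6][C:1]2(CCOCC2)[O:2]1`. That product holds a new five-membered ring of C3, N7, S6, C1 and O2. The six-membered ring of the ketone remains and shares C1 with the new ring as a spiro centre. C1 now bears O2, S6 and two ring methylene carbons, and C3 bears the difluoromethyl group, O2 and N7. No atom is lost from either molecule. Counted from the separated molecules; in this class two molecules meet at the saddle point; all at B3LYP-D3(BJ)/def2-SVP in the gas phase, the geometries and harmonic frequencies too. Vibrations keep half a quantum each even at absolute zero: the zero-point energy; its change on the way to the saddle point goes into the barrier. 3.5 kcal/mol in electronic energy, 4.5 kcal/mol with zero-point energy: a correction of +1.0 kcal/mol. Four in five of 42 counted reactions of the class show a correction from +0.9 kcal/mol to +1.8 kcal/mol, median +1.2 kcal/mol. What to try on a further reaction of the class: add 1.2 kcal/mol, allow a margin of 0.6 kcal/mol; at least four cases in five stayed inside that. For this reaction the sum is 4.7 kcal/mol, the computed barrier 4.5 kcal/mol: a gap of 0.2 kcal/mol, inside the margin.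

How often such an estimate holds was counted on some computed cases of the class; for further cases it may hold less often.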